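`C[N:5](C)C.CC[CH:2](CC)[F:8]`

Three methyl groups sit on N5. C2 carries two ethyl groups, one hydrogen and the fluorine atom F8. The step as drawn is `C[N:5](C)C.CC[CH:2](CC)[F:8]>>CC[CH:2](CC)[N+:5](C)(C)C.[F-:8]`. In the same step N5-C2 forms and C2-F8 breaks. N5 then carries four carbon neighbours and a formal positive charge, and F8 stands alone as a fluoride anion. Two neutral molecules go in, and a cation and an anion come out. The step drawn here, read from left to right, is a Menshutkin reaction (an amine with an alkyl halide).

How high is the saddle point between these two ends, and which number deserves the name of the barrier? A first height needs a convention: what follows is electronic energy at ωB97M-V/def2-TZVP on geometries from B3LYP-D3(BJ)/ma-def2-SVP (with p functions on hydrogen) in a conductor-like polarizable continuum model of acetonitrile wherever nothing else is named, with each barrier counted from the separated molecules; the geometries were optimised in that medium too. On that footing the saddle point carries a barrier of 31.6 kcal/mol in electronic energy above the separated molecules at ωB97M-V/def2-TZVP//B3LYP-D3(BJ)/ma-def2-SVP (with p functions on hydrogen) in a conductor-like polarizable continuum model of acetonitrile.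

What becomes of this number once the vibrations of the molecules enter the count? With zero-point energy the step has a barrier of 32.7 kcal/mol in electronic energy with zero-point energy above the separated molecules at ωB97M-V/def2-TZVP//B3LYP-D3(BJ)/ma-def2-SVP (with p functions on hydrogen) in a conductor-like polarizable continuum model of acetonitrile. Enthalpy is the next kind of energy, and the calculation finds a barrier of 32.6 kcal/mol in enthalpy above the separated molecules at ωB97M-V/def2-TZVP//B3LYP-D3(BJ)/ma-def2-SVP (with p functions on hydrogen) in a conductor-like polarizable continuum model of acetonitrile.

And where does the saddle point stand in free energy? The harmonic treatment brings a barrier of 44.5 kcal/mol in free energy (harmonic, 1 atm) above the separated molecules at ωB97M-V/def2-TZVP//B3LYP-D3(BJ)/ma-def2-SVP (with p functions on hydrogen) in a conductor-like polarizable continuum model of acetonitrile. Does the handling of the low modes move that figure? Their separate treatment brings a barrier of 44.8 kcal/mol in free energy (low modes after Grimme, 1 atm) above the separated molecules at ωB97M-V/def2-TZVP//B3LYP-D3(BJ)/ma-def2-SVP (with p functions on hydrogen) in a conductor-like polarizable continuum model of acetonitrile.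

What about the standard state? The standard state of a dissolved species is the reference pressure or concentration to which its free energy is referred. With the harmonic treatment, the concentration as reference brings a barrier of 42.6 kcal/mol in free energy (harmonic, 1 M) above the separated molecules at ωB97M-V/def2-TZVP//B3LYP-D3(BJ)/ma-def2-SVP (with p functions on hydrogen) in a conductor-like polarizable continuum model of acetonitrile. The low-mode treatment, on that same reference, brings a barrier of 42.9 kcal/mol in free energy (low modes after Grimme, 1 M) above the separated molecules at ωB97M-V/def2-TZVP//B3LYP-D3(BJ)/ma-def2-SVP (with p functions on hydrogen) in a conductor-like polarizable continuum model of acetonitrile.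

From where is the barrier counted? Two partners offer two zeros: the separated molecules, used up to this point, and the complex that they form. The second zero gives the step a barrier of 35.0 kcal/mol in electronic energy above the complex of the two partners at ωB97M-V/def2-TZVP//B3LYP-D3(BJ)/ma-def2-SVP (with p functions on hydrogen) in a conductor-like polarizable continuum model of acetonitrile. For free energy on the concentration reference, the same zero gives a barrier of 38.7 kcal/mol in free energy (harmonic, 1 M) above the complex of the two partners at ωB97M-V/def2-TZVP//B3LYP-D3(BJ)/ma-def2-SVP (with p functions on hydrogen) in a conductor-like polarizable continuum model of acetonitrile.

How far apart do the two zeros lie? Counted from the complex of the two partners the barrier in electronic energy at B3LYP-D3(BJ)/ma-def2-SVP (with p functions on hydrogen) in a conductor-like polarizable continuum model of acetonitrile is 3.6 kcal/mol higher than counted from the separated molecules. The depth of the complex is no sharp number here: in a double-zeta basis close partners borrow each other's basis functions, and that lowers both the complex and the transition state by a few kcal/mol against the separated molecules.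

Where does the step lead once the ions have formed?

The step has a -1.6 kcal/mol reaction energy in electronic energy between the minima at the two ends of the path at B3LYP-D3(BJ)/ma-def2-SVP (with p functions on hydrogen) in a conductor-like polarizable continuum model of acetonitrile.

The calculation finds a 4.1 kcal/mol reaction energy in electronic energy between the minima at the two ends of the path at ωB97M-V/def2-TZVP//B3LYP-D3(BJ)/ma-def2-SVP (with p functions on hydrogen) in a conductor-like polarizable continuum model of acetonitrile.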